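`C#[C:9][CH2:4][N:5](N=C)[CH3:8]`

Two bonds have to break and one has to form: C4-C9 breaks, C8-H8 breaks, and C9-H8 forms. The reactant `C#[C:9][CH2:4][N:5](N=C)[CH3:8]` carries three groups on the amine nitrogen N5. These are a methyl group, whose carbon is C8 and one of whose hydrogens is H8, a propargyl group joined through the methylene carbon C4, and the nitrogen of a methylene hydrazone unit. C9 is the inner carbon of the alkyne and is attached to C4. The products are `C=N[N+:5](=[CH2:8])[CH2-:4]`, in which N5 bears a formal positive charge and C4 a formal negative charge, and `C#[CH:9]`, which is ethyne and takes H8 away on C9. In the drawn product C8-N5 rises to a double bond. The reacting atoms N5, C4, C9, H8 and C8 form a ring of five atoms at the transition state, so the hydrogen crosses from the methyl carbon to the alkyne carbon within one molecule.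

Three questions are open. Does the hydrogen change partners while the carbon-carbon bond is given up, or does one event come ahead of the other? Where on the path does the transition state lie? How high is it?

Two conventions are needed for the walk along the path: by bond order is meant the Wiberg bond order in the IAO basis, by charge the IAO charge. Further, unless something else is named, an energy here is an electronic energy at B3LYP-D3(BJ)/def2-SVP in the gas phase, and a barrier is counted from the minimum at the reactant end of the path.

The place to look at near the start is H8, which stands between C8 and C9, and beside it the link from C4 to the alkyne. The calculation finds that at 24% of the stretch of the path in which the bonds change the electronic energy at B3LYP-D3(BJ)/def2-SVP in the gas phase is 58.8 kcal/mol above the minimum at the reactant end of the path, with C9-H8 at 1.40 Å (bond order 0.42), C4-C9 at 1.69 Å (0.82), C8-H8 at 1.54 Å (0.51). The two bonds to the hydrogen can be read against each other there, and the progress of each has its own mark: C8-H8 is half changed at 25% of the stretch of the path in which the bonds change, and C9-H8 is half changed at 25% of that stretch. On their relation, along the path C8-H8 and C9-H8 change together.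

What remains to be followed is the carbon-carbon bond that holds the alkyne on the methylene carbon, together with the distance that H8 has put between itself and its old partner. The top of the profile is the next place to inspect, and in the computed path at 57% of the stretch of the path in which the bonds change the electronic energy at B3LYP-D3(BJ)/def2-SVP in the gas phase is 71.2 kcal/mol above the minimum at the reactant end of the path, with C9-H8 at 1.15 Å (bond order 0.78), C4-C9 at 2.04 Å (0.41), C8-H8 at 1.90 Å (0.17). This is the saddle point itself: the transition state comes at 57% of the stretch of the path in which the bonds change. By the measure of bond change, judged by how far the bond changes have come, the transition state is late.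

Do the changes run side by side or in sequence? As for the new bond and the departing alkyne, along the path C9-H8 changes before C4-C9. For the methyl hydrogen's old bond the answer is that along the path C8-H8 changes before C4-C9. As to the form of the profile, the path has a single stage.

The height remains. The climb to the saddle point comes out as a barrier of 71.2 kcal/mol in electronic energy above the minimum at the reactant end of the path at B3LYP-D3(BJ)/def2-SVP in the gas phase. On the same geometries, a second functional with a triple-zeta basis yields a barrier of 76.8 kcal/mol in electronic energy above the minimum at the reactant end of the path at ωB97M-V/def2-TZVP//B3LYP-D3(BJ)/def2-SVP in the gas phase.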